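The bonds to be made and broken in `C/[CH:2]=[CH:6]\N.C=[CH:8][NH2:3]>>C=[CH:8][C@@H:2](C)[CH:6](N)[NH2:3]` lie among the labelled atoms C2, C6, C8 and N3. A carbon-carbon bond forms, a carbon-nitrogen bond forms, a carbon-nitrogen bond breaks and a carbon-carbon double bond becomes a single bond: this pattern the step shares with the other members of its class, steps that start from two molecules, all from a public data set, all recomputed at one level. The class takes in which changing bonds share an atom and leaves out all else in a structure; in size the members go up to 10 non-hydrogen atoms. One molecule is a three-carbon chain whose double bond joins C2 and C6. C2 carries a methyl group and a hydrogen; C6 carries an amino group and a hydrogen, and the methyl and amino groups stand on the same side of the double bond. The other molecule, vinylamine, is a two-carbon chain: C8 is doubly bonded to a terminal methylene carbon, singly bonded to N3, the nitrogen of its amino group, and also carries a hydrogen. C2-C8 forms at the methyl-bearing end of the double bond, and C6-N3 forms at its amino-bearing end. N3-C8 breaks, and C6-C2 drops to a single bond. At the saddle point the reacting atoms C2, C6, N3 and C8 form a ring of four atoms. In the product C2 is a new stereocentre bearing a methyl group, a hydrogen, C6 and C8. C8 now bears C2 in place of N3, beside its hydrogen and its double bond to the methylene carbon. C6 bears a hydrogen and two amino groups, the one it started with and the one that holds N3. In this class two molecules meet at the saddle point; its barriers here are measured from the separated molecules, at B3LYP-D3(BJ)/def2-SVP, on that level's own geometries and harmonic frequencies, each gas ideal at 1 atm, 298.15 K. Zero-point energy, thermal enthalpy and entropy all change on the way up; the first two changes, and minus the temperature times the third, make the electronic barrier a free energy of activation. This step's barrier goes from 55.8 kcal/mol in electronic energy to 69.6 kcal/mol in free energy: by +13.8 kcal/mol. Taken alone the entropy term amounts to +13.9 kcal/mol; joining two freely moving molecules into one unit at the saddle point trades translation and rotation for vibration. 210 steps of the class are counted: their median correction is +14.1 kcal/mol, and four of five run from +12.6 kcal/mol to +15.5 kcal/mol; this step's correction lies inside that range. With only the electronic barrier of a further step in hand: add 14.1 kcal/mol, keep 1.5 kcal/mol as margin; at least four of five counted steps lay inside. For this step the sum is 69.9 kcal/mol, the computed barrier 69.6 kcal/mol: a gap of 0.3 kcal/mol, inside the margin.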